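The forecaster thought of the ring straight away. I write the step down as drawn: `COc1ccc([C:4]2=[C:8](C)[CH2:2][N:5]=[N:3][CH2:1]2)cc1>>COc1ccc([C:4]([C:8](C)=[CH2:2])=[CH2:1])cc1.[N:5]#[N:3]`. I read the left side now. The reactant `COc1ccc([C:4]2=[C:8](C)[CH2:2][N:5]=[N:3][CH2:1]2)cc1` is one molecule with one six-membered heterocyclic ring. Walking round that ring, I meet C4, C8, C2, N5, N3 and C1. N3 and N5 are joined by a double bond. C4 and C8 are joined by a double bond too. C1 and C2 are methylene carbons, each bound to one nitrogen. C4 bears the para-methoxyphenyl group. C8 bears the methyl group. On the right I find two molecules: the diene `[CH2:2]=[C:8](C)[C:4](=[CH2:1])c1ccc(OC)cc1` and dinitrogen `[N:5]#[N:3]`. I commit to the bookkeeping. C2-N5 breaks. C1-N3 breaks. C2-C8 rises to a double bond. C4-C1 rises to a double bond. C8-C4 drops to a single bond. N3-N5 ends as the triple bond of dinitrogen.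

The step drawn here, read from left to right, is a retro-Diels-Alder loss of dinitrogen from a 3,6-dihydropyridazine to a diene.

Now I follow the forecaster. The forecaster pictured the ring unzipping. The forecaster reasoned that dinitrogen would be an extraordinarily stable fragment to lose. It reasoned that the step should therefore run steeply downhill. It thought that the two carbon-nitrogen bonds were ordinary single bonds. It expected them to need only modest stretching. The forecaster concluded that the transition state would be early. The forecaster argued that the methoxyphenyl group should conjugate into the new C4-C1 double bond. That should let C1-N3 lengthen a little more readily than C2-N5. The forecaster expected a slightly asymmetric transition state with C1-N3 the longer of the two. The forecaster judged that loss of nitrogen from such a ring would be facile but not spontaneous. It expected the methyl and methoxyphenyl groups to lower the barrier a bit.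

Now the calculation. I fix my measure now: by bond order is meant the Wiberg bond order in the IAO basis, by charge the IAO charge, at B3LYP-D3(BJ)/def2-SVP. I take the bonds one at a time. C2-N5 is my starting point. The optimised structures have C2-N5 at 1.50 Å at the reactant end of the path and C2-N5 at 1.89 Å at the transition state. The forecast of 2.04 Å for C2-N5 was 0.15 Å too long, which counts as a hit.

Next I take C1-N3. On the computed path I find C1-N3 at 1.49 Å at the reactant end of the path and C1-N3 at 1.80 Å at the transition state. The forecast of 2.10 Å for C1-N3 was 0.30 Å too long. Side by side, C1-N3 at the transition state, 1.80 Å, is shorter than C2-N5, 1.89 Å. The forecast that C1-N3 would be the longer of the two does not hold.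

Is this saddle point a real one? It has a single imaginary frequency of 546i cm-1. The path runs in one stage. I look at how that mode divides its motion. C2-N5 makes up 51% of the stretching of the two breaking bonds in the imaginary mode, and C1-N3 makes up 49% of the stretching of the two breaking bonds in the imaginary mode. The calculation assigns a synchronicity of 0.93 at the transition state.

How far have the two breaking bonds come? I find a bond order of 0.55 for C2-N5 at the transition state and a bond order of 0.60 for C1-N3. C2-N5 stands at 43% of its change in bond order, and C1-N3 stands at 38% of its change in bond order. The two breaking bonds have made 40% of their change in bond order on average. As to the place of the saddle point on the path, the blind forecast that the transition state would be early does not hold: the saddle point is central.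

The carbon frame comes next. There I find a bond order of 1.31 for C2-C8 at the transition state, a bond order of 1.25 for C4-C1 and a bond order of 1.47 for C8-C4. The nitrogen pair has a bond order of 2.36 for N3-N5. I check the nitrogens for charge. N3 carries -0.10 e on N3 at the reactant end of the path and -0.07 e on N3 at the transition state. N5 carries -0.10 e on N5 at the reactant end of the path and -0.07 e on N5 at the transition state.

Now I turn to energy. Unless something else is named, an energy here is a free energy (harmonic, 1 M) at ωB97M-V/def2-TZVP on geometries from B3LYP-D3(BJ)/def2-SVP in the gas phase, and a barrier is counted from the reactant at its lowest located minimum. The step as a whole comes to a reaction energy of -47.2 kcal/mol in free energy (harmonic, 1 M) between the separate, relaxed molecules of the two sides at ωB97M-V/def2-TZVP//B3LYP-D3(BJ)/def2-SVP in the gas phase.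

I settle the question of the medium next. Going from the gas phase to the SMD (solvation model based on density) continuum model of toluene at B3LYP-D3(BJ)/def2-SVP, in electronic energy, raises the barrier, counted from the reactant at its lowest located minimum, by 1.8 kcal/mol. Going from the gas phase to the SMD (solvation model based on density) continuum model of acetonitrile at B3LYP-D3(BJ)/def2-SVP, in electronic energy, raises the barrier, counted from the reactant at its lowest located minimum, by 3.0 kcal/mol.

One question remains: how high is the climb? Keeping the structures of the saddle point and of the minima on both sides as B3LYP-D3(BJ)/def2-SVP gave them, the barrier in free energy (harmonic, 1 M) above the reactant at its lowest located minimum in the gas phase is 10.0 kcal/mol at B3LYP-D3(BJ)/def2-SVP, 8.3 kcal/mol at B3LYP-D3(BJ)/def2-TZVP, 12.0 kcal/mol at M06-2X/def2-TZVP, 12.8 kcal/mol at PBE0-D3(BJ)/def2-TZVP and 13.1 kcal/mol at ωB97M-V/def2-TZVP. The blind forecast of 27.0 kcal/mol for the barrier in free energy (harmonic, 1 M) above the reactant at its lowest located minimum at ωB97M-V/def2-TZVP//B3LYP-D3(BJ)/def2-SVP in the gas phase was 13.9 kcal/mol too high.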